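Notes for later, on one saddle point and the several numbers that get called its barrier. Start with the drawing: `C/[N:5]=[C:3](\C1CC1)[N-:7][N+:1]#[C:8]c1ccccc1F>>C[n:5]1[c:3](C2CC2)[n:7][n:1][c:8]1-c1ccccc1F`. N5 carries a methyl group and is double-bonded to C3. C3 carries the cyclopropyl group and is joined to N7, which has the formal negative charge. N7 is joined to N1, which has the formal positive charge, and N1 is triple-bonded to C8. C8 carries the phenyl ring with its ortho fluorine. The chain runs N5, C3, N7, N1, C8, and its two ends are the atoms that meet. The bond that forms is C8-N5. The product has a five-membered ring, with the fluorophenyl and cyclopropyl groups on its two carbons and the methyl group on the nitrogen between them.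

The step drawn here, read from left to right, is a ring closure of an N-imidoyl nitrile imine to a 4H-1,2,4-triazole.

How high is the barrier to this closure? From which point is it counted, and how far does the number move with the method?

Unless the sentence names something else, read every energy as electronic energy at ωB97M-V/def2-TZVP on geometries from B3LYP-D3(BJ)/def2-SVP in the gas phase and every barrier as measured from the reactant at its lowest located minimum. In the calculation, the closure has a barrier of 4.5 kcal/mol in electronic energy above the reactant at its lowest located minimum at ωB97M-V/def2-TZVP//B3LYP-D3(BJ)/def2-SVP in the gas phase.

Now the starting point. One molecule reacts here, so there are no separated partners to count from. The minimum at the reactant end of the path is a starting point of its own. Counted that way, the step shows a barrier of 3.8 kcal/mol in electronic energy above the minimum at the reactant end of the path at ωB97M-V/def2-TZVP//B3LYP-D3(BJ)/def2-SVP in the gas phase.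

Next, the level of theory, with the geometries kept. On the geometries optimised at B3LYP-D3(BJ)/def2-SVP, the saddle point's and those of the minima on both sides, the barrier in electronic energy above the reactant at its lowest located minimum in the gas phase comes to 4.7 kcal/mol at B3LYP-D3(BJ)/def2-SVP, 3.9 kcal/mol at B3LYP-D3(BJ)/6-31G(d), 6.8 kcal/mol at M06-2X/def2-TZVP and 4.5 kcal/mol at ωB97M-V/def2-TZVP. Set against the level of the geometries, going from B3LYP-D3(BJ)/def2-SVP to B3LYP-D3(BJ)/6-31G(d)//B3LYP-D3(BJ)/def2-SVP, in electronic energy in the gas phase, moves the barrier, counted from the reactant at its lowest located minimum, by 0.8 kcal/mol: the two values count as about the same. In the same comparison, going from B3LYP-D3(BJ)/def2-SVP to M06-2X/def2-TZVP//B3LYP-D3(BJ)/def2-SVP, in electronic energy in the gas phase, raises the barrier, counted from the reactant at its lowest located minimum, by 2.1 kcal/mol.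

Where does the step lead? The closure has a reaction energy of -52.8 kcal/mol in electronic energy between the minima at the two ends of the path at B3LYP-D3(BJ)/def2-SVP in the gas phase. The step shows a reaction energy of -62.5 kcal/mol in electronic energy between the minima at the two ends of the path at ωB97M-V/def2-TZVP//B3LYP-D3(BJ)/def2-SVP in the gas phase.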